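`[c:5]1([c:1](-[c:6]2[c:4](c([N+](=O)[O-])n[o:3]2)C(=[O:7])Nc2ccccc2)[cH:9]cc(Cl)c1)[Cl:8]`

The part that moves is the single bond C6-C1 in `[c:5]1([c:1](-[c:6]2[c:4](c([N+](=O)[O-])n[o:3]2)C(=[O:7])Nc2ccccc2)[cH:9]cc(Cl)c1)[Cl:8]`. What happens here is the passage of two linked aromatic rings through a common plane. C6 belongs to an isoxazole ring, in which O3 is bonded to C6 and to the ring nitrogen. C4 stands on the opposite flank of C6, and the ring carbon between C4 and that nitrogen carries a nitro group. C1 belongs to a benzene ring with a chlorine, Cl8, on C5 and a further chlorine para to C1. A neural network potential named OrbMol v2 yielded both geometries and energies. The acyl group on C4 is an amide: its carbonyl oxygen is O7, and its nitrogen leads on to an unsubstituted phenyl ring. Of the four atoms beside the axis, C4 bears an acyl carbon, O3 is bare, C5 bears a chlorine and C9 bears a hydrogen. In the flat form C4 lines up with C9, and O3 with C5.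

The drawing leaves several matters open. How far apart do the ring planes stand at the minima, and how far do they come together on the way across? How near do the atoms on each edge approach one another? Does the angle at C6 open to make room, and does the axis itself change length? How high does the barrier lie, and do the start and the end differ in energy? The potential was trained to match ωB97M-V/def2-TZVPD.

The shape comes first. The angle between the two ring planes reads 3° at the transition state, against about 65° at the start and about 65° at the end. The dihedral angle C4-C6-C1-C5 measures -175° at the saddle. On the edge where C4 faces C9, the closest contact at the saddle point is O7···H9 at 2.10 Å. Where O3 passes C5, the nearest approach is O3···Cl8 at 2.78 Å. At the transition state the angle O3-C6-C1 comes to 117°; it is 116° at the start and 117° at the end. C6-C1 stays at 1.47 Å throughout.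

The energies follow. The measure is gas-phase electronic energy, from the first minimum. The rotation takes a climb of 5.7 kcal/mol to the saddle point. The path was traced from one initial conformer. The end lies at 0.3 kcal/mol against the start, which counts as level. The passage with C4 facing C5 was not computed.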